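Look at the step as drawn, and start with the groups: `COC(=O)[C:8]([CH2:1][C@H:7](F)[CH:2]=[CH2:6])=[CH2:4]>>COC(=O)[C:8](=[CH2:1])[CH2:4][CH2:6]/[CH:2]=[CH:7]\F`. The ester group sits on C8, the atom that carries both C1 and C4. A fluorine sits on C7, which is bonded to C1 and to C2. As drawn, from left to right, this step is a Cope rearrangement. Now follow the labels across the arrow. C6-C4 forms and C7-C1 breaks. C2-C7 rises to a double bond, and C1-C8 rises to a double bond as well. C6-C2 drops to a single bond, and so does C8-C4. Where does that leave the fluorine? On C7, now a carbon of a double bond, while the ester group stays on C8. At the saddle point the reacting atoms form a ring of six atoms, and its shape is a boat.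

Now you can put the question for today. What is "the barrier" of this one saddle point? How high is it, and does the number move when you change the level of theory or the medium? Let us settle the terms. Unless something else is named, barriers are counted from the reactant at its lowest located minimum and given in electronic energy, in the gas phase, at ωB97M-V/def2-TZVP//B3LYP-D3(BJ)/def2-SVP. How high, then? This step faces a barrier that comes to 46.3 kcal/mol in electronic energy above the reactant at its lowest located minimum at ωB97M-V/def2-TZVP//B3LYP-D3(BJ)/def2-SVP in the gas phase.

Can you quote other numbers for this saddle point? Hold the structures fixed and change the level alone. In the calculation, keeping the structures of the saddle point and of the minima on both sides as B3LYP-D3(BJ)/def2-SVP gave them, the barrier in electronic energy above the reactant at its lowest located minimum in the gas phase is 39.9 kcal/mol at B3LYP-D3(BJ)/def2-SVP, 41.6 kcal/mol at B3LYP/6-31G(d), 39.4 kcal/mol at B3LYP-D3(BJ)/6-31G(d), 46.1 kcal/mol at ωB97X-D/6-311+G(d,p) and 46.3 kcal/mol at ωB97M-V/def2-TZVP. Your reference now is the level that produced those geometries. Take three of the others in turn against that reference. What does the first one do? Here, going from B3LYP-D3(BJ)/def2-SVP to B3LYP/6-31G(d)//B3LYP-D3(BJ)/def2-SVP, in electronic energy in the gas phase, raises the barrier, counted from the reactant at its lowest located minimum, by 1.7 kcal/mol. And the second? In its case, going from B3LYP-D3(BJ)/def2-SVP to B3LYP-D3(BJ)/6-31G(d)//B3LYP-D3(BJ)/def2-SVP, in electronic energy in the gas phase, moves the barrier, counted from the reactant at its lowest located minimum, by 0.5 kcal/mol: the two values count as about the same. For the third, going from B3LYP-D3(BJ)/def2-SVP to ωB97X-D/6-311+G(d,p)//B3LYP-D3(BJ)/def2-SVP, in electronic energy in the gas phase, raises the barrier, counted from the reactant at its lowest located minimum, by 6.2 kcal/mol.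

What about the medium? The calculation tries two solvents, each in two continuum models. With the first solvent, at B3LYP-D3(BJ)/def2-SVP, in electronic energy, a conductor-like polarizable continuum model of acetonitrile in place of the gas phase moves the barrier, counted from the reactant at its lowest located minimum, by 0.3 kcal/mol: the two values count as about the same. With its second model, at B3LYP-D3(BJ)/def2-SVP, in electronic energy, the SMD (solvation model based on density) continuum model of acetonitrile in place of the gas phase moves the barrier, counted from the reactant at its lowest located minimum, by 0.3 kcal/mol: the two values count as about the same. Now the other solvent: at B3LYP-D3(BJ)/def2-SVP, in electronic energy, a conductor-like polarizable continuum model of toluene in place of the gas phase moves the barrier, counted from the reactant at its lowest located minimum, by 0.2 kcal/mol: the two values count as about the same. Again with the second model, at B3LYP-D3(BJ)/def2-SVP, in electronic energy, the SMD (solvation model based on density) continuum model of toluene in place of the gas phase moves the barrier, counted from the reactant at its lowest located minimum, by 0.3 kcal/mol: the two values count as about the same.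

Where does the step lead? It ends at the product, `C=C(CC/C=C\F)C(=O)OC`. The step shows a 1.7 kcal/mol reaction energy in electronic energy between the minima at the two ends of the path at B3LYP-D3(BJ)/def2-SVP in the gas phase. The calculation gives a 3.1 kcal/mol reaction energy in electronic energy between the minima at the two ends of the path at ωB97M-V/def2-TZVP//B3LYP-D3(BJ)/def2-SVP in the gas phase.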